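Question: follow the step below from its reactant to its products, and state where its transition state lies, how high its barrier is and how its bonds change along the path.

Answer: at the reactant end of the path stands `CC(C)C[S@@:7]([S:4][CH3:3])=[O:5]`. S7 carries O5, the branched alkyl chain and S4. S4 carries the methyl group, whose carbon is C3, and H3 is one of the hydrogens on that carbon. The step as drawn is `CC(C)C[S@@:7]([S:4][CH3:3])=[O:5]>>[CH2:3]=[S:4].CC(C)C[S:7][OH:5]`. As drawn, from left to right, this step is a syn elimination of a thiosulfinate over five centres, giving a thiocarbonyl compound and a sulfenic acid.

Reading the two sides against each other, one bond forms, H3-O5, and two bonds break, H3-C3 and S4-S7. On the product side C3-S4 rises to a double bond and S7-O5 drops to a single bond. The products are `[CH2:3]=[S:4]` and `CC(C)C[S:7][OH:5]`. H3 ends on O5, which stays bonded to S7, and S4 leaves with C3. The alkyl chain stays on S7 throughout. At the transition state the reacting atoms H3, C3, S4, S7 and O5 form a ring of five atoms.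

Two conventions apply from here on. In what follows, energies are given in electronic energy at B3LYP-D3(BJ)/def2-SVP in the gas phase and a barrier is counted from the minimum at the reactant end of the path, unless something else is named. Charges are IAO charges and bond orders are Wiberg bond orders in the IAO basis.

The atoms to look at are H3, C3 and O5, and then S4 and S7. 5% of the way along the stretch of the path in which the bonds change, the electronic energy at B3LYP-D3(BJ)/def2-SVP in the gas phase lies 1.5 kcal/mol above the minimum at the reactant end of the path; H3-O5 measures 1.89 Å (bond order 0.07), H3-C3 measures 1.11 Å (0.88), S4-S7 measures 2.36 Å (0.68).

Where does the transition state lie on the path? 57% of the stretch of the path in which the bonds change lies before the transition state. How far have the bond changes come there? Judged by how far the bond changes have come at the transition state, 59% on average (under 40% early, over 60% late), the transition state is central; the per cent of the stretch says where it lies on the way, which is another measure. How high is the barrier? The climb comes out as a 16.3 kcal/mol barrier at B3LYP-D3(BJ)/def2-SVP in the gas phase, in electronic energy, above the minimum at the reactant end of the path. Beside it stands a 26.7 kcal/mol barrier at ωB97M-V/def2-TZVP//B3LYP-D3(BJ)/def2-SVP in the gas phase, in electronic energy, above the minimum at the reactant end of the path.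

Do H3-C3 and H3-O5 change one after the other, or at once? Along the path H3-C3 and H3-O5 change together. How do the two stand at the transition state? H3-C3 and H3-O5 are about equally far along at the transition state. And how does S4-S7 stand against H3-O5 there? H3-O5 and S4-S7 are about equally far along at the transition state. The path has a single stage.

Return now to H3 and to S4-S7. 76% of the way along the stretch of the path in which the bonds change, the electronic energy at B3LYP-D3(BJ)/def2-SVP in the gas phase lies 13.9 kcal/mol above the minimum at the reactant end of the path; H3-O5 measures 1.03 Å (bond order 0.71), H3-C3 measures 1.71 Å (0.16), S4-S7 measures 2.65 Å (0.28). From the point at 76% of that stretch the energy has 2.1 kcal/mol yet to fall to the minimum at the product end of the path. The calculation gives a reaction energy of 11.8 kcal/mol at B3LYP-D3(BJ)/def2-SVP in the gas phase, in electronic energy, between the minima at the two ends of the path. A basis as small as def2-SVP describes oxidised sulfur poorly. On the same geometries the more reliable ωB97M-V/def2-TZVP gives this step a reaction energy of +21.3 kcal/mol.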